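Two bonds have to be made in `CC(C)[N:7]=[N+:4]=[N-:1].C[C:3]([N+](=O)[O-])=[CH2:8]>>CC(C)[N:7]1[N:4]=[N:1][CH2:8][C@:3]1(C)[N+](=O)[O-]`: N7-C3 and N1-C8. None has to be broken outright. N7-N4 drops to a single bond, C3-C8 drops to a single bond, and N4-N1 is drawn double on both sides.

Which atom meets which? N7 carries the isopropyl group, and in the product it is bonded to C3, the alkene carbon that bears the methyl group and the nitro group. N1 is the bare end of the azide chain, and in the product it is bonded to C8, the methylene end of the alkene.

What does that close? Going round the product, N7 is joined to N4, N4 to N1, N1 to C8, C8 to C3 and C3 back to N7, so the product holds a five-membered ring. Three nitrogens stand in a row in that ring, and two carbons complete it.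

What becomes of the drawn charges? In the azide, N4 bears a formal plus and N1 a formal minus. In the product both atoms are drawn neutral, and N7 has three single bonds: to the isopropyl group, to N4 and to C3. The nitro group keeps its own formal charges on both sides of the arrow.

What becomes of the two carbons? C3 starts with a double bond to C8 and ends with four different neighbours: N7, C8, the methyl group and the nitro group. The product is drawn with a defined configuration at this centre. C8 carries two hydrogens on both sides.

Where do the reacting atoms stand at the saddle point? N7, N4, N1, C8 and C3 form a ring of five atoms there, and this saddle point is the only one of the step.

How high does it lie?

No structure was relaxed in a solvent: each number there rests on single points at the gas-phase geometries and is set against the gas phase; energies are electronic, at B3LYP-D3(BJ)/def2-SVP, the barrier counted from the complex of the two partners; 0.5 kcal/mol or less counts as about the same. For the closure of this ring, the calculation finds a barrier of 18.7 kcal/mol in the gas phase. In acetonitrile the conductor-like model raises the barrier by 0.1 kcal/mol and SMD lowers it by 0.4 kcal/mol: both count as about the same as in the gas phase. In toluene the conductor-like model raises the barrier by 0.1 kcal/mol and SMD lowers it by 0.4 kcal/mol: both count as about the same as in the gas phase. In the conductor-like model the barrier comes out about the same in acetonitrile and in toluene: 0.0 kcal/mol apart.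

Charges are IAO charges. The labelled atoms are N7, N4 and N1 of the azide chain and C3 and C8 of the alkene; at them N7-C3 and N1-C8 form, N7-N4 and C3-C8 drop to single bonds, and N4-N1 is drawn double on both sides. At the transition state the labelled atoms bear 0.29 e less charge, signs aside, than at the reactant end of the path. In every 100 steps computed alike whose labelled atoms bear over 0.10 e less charge, signs aside, at the transition state, acetonitrile in the conductor-like model lowers the barrier in 31, raises it in 33 and leaves it about the same in 36: this step belongs to the 36 with about the same barrier; in SMD acetonitrile leaves this step's barrier about the same.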